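`C=[C:2]=[O:8].O=[C:4]=[C:7](Cl)Cl`

Study notes on this step, structures only for now. On one side the reacting carbon C2 sits next to a methylene end and carries the oxygen O8 by a double bond; on the other side C7 carries two chlorine atoms and sits next to C4, which carries its own oxygen by a double bond. Reaction as drawn: `C=[C:2]=[O:8].O=[C:4]=[C:7](Cl)Cl>>C=[C:2]1[O:8][C:4](=O)[C:7]1(Cl)Cl`. The step drawn here, read from left to right, is a [2+2] cycloaddition of two ketenes to a 4-alkylidene beta-lactone (the diketene type).

Take the partners one at a time. The left-hand molecule is the plain ketene: a chain of three heavy atoms, the methylene carbon, C2 and O8, linked by two double bonds, with two hydrogens on the methylene end and nothing else. The right-hand molecule is a ketene too, but its end carbon C7 bears two chlorines in place of hydrogens, and C4 is the central carbon, double-bonded to C7 and to an oxygen that has no label. That unlabelled oxygen stays out of the bond changes. Each ketene offers one double bond to the reaction: C2-O8 in the plain one, C7-C4 in the chlorinated one. The methylene double bond on C2 is untouched, and so are both chlorines on C7.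

Two bonds form. The new bond C7-C2 links the chlorine-bearing carbon to the central carbon of the plain ketene, and the new bond C4-O8 links the central carbon of the chlorinated ketene to the oxygen of the plain one. C7-C4 drops to a single bond, and C2-O8 drops to a single bond. The product has a new four-membered ring, running C2, O8, C4, C7: C2 bears the exocyclic methylene, C4 its carbonyl oxygen, and C7 both chlorines.

Geometries from B3LYP-D3(BJ)/def2-SVP; on them electronic energies in the gas phase, barriers from the separated molecules. This step's barrier is 22.2 kcal/mol at B3LYP-D3(BJ)/def2-SVP and 24.5 kcal/mol at B3LYP-D3(BJ)/def2-TZVP: it moves by +2.3 kcal/mol. In its class, 266 steps computed alike, the same change comes to +2.5 kcal/mol in the median and to between +1.2 kcal/mol and +3.4 kcal/mol in eight of ten: this step lies inside that span. A next step of this class computed alike: its barrier at B3LYP-D3(BJ)/def2-SVP plus the class's median, give or take 1.3 kcal/mol, is what to expect at B3LYP-D3(BJ)/def2-TZVP: it held in eight of ten or more of these steps. On this step itself 22.2 kcal/mol with the median added gives 24.7 kcal/mol, 0.2 kcal/mol from the 24.5 kcal/mol at B3LYP-D3(BJ)/def2-TZVP: within that allowance.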